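In the reactant `[CH3:8][C@@H:4]([OH:5])CC(N)=O`, C4 bears the hydroxyl oxygen O5, the hydrogen H4 and the methyl carbon C8, and its fourth bond runs to a methylene group, which stands next to the carbonyl carbon of a primary amide group. The step as drawn is `NC(=O)C[C@H:4]([OH:5])[CH3:8]>>NC(=O)C[C-:4]=[OH+:5].[CH4:8]`. This step is classed by the bonds that change in it: a carbon-hydrogen bond forms, a carbon-carbon bond breaks, a carbon-hydrogen bond breaks and a carbon-oxygen single bond becomes a double bond; the other members are steps that start from one molecule, taken from two public data sets and computed anew, that share this pattern. Of a structure only the changing bonds, and which of them have an atom in common, decide on membership; 10 non-hydrogen atoms is the largest member's size.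

Four named atoms take part. C4 is a carbon with four single bonds and no formal charge. O5 is joined to C4 by a single bond and carries a hydrogen of its own. C8 is the carbon of a methyl group, with three hydrogens of its own, and C8-C4 is its one bond to the rest of the molecule. H4 is the one hydrogen on C4. C8-H4 forms, and in the same step C4-H4 breaks and C8-C4 breaks. C4-O5 rises to a double bond. One molecule becomes two. At the saddle point C4, H4 and C8 form a ring of three atoms, and O5 lies outside it. The products are methane, `[CH4:8]`, with C8-H4 as its new bond, and `NC(=O)C[C-:4]=[OH+:5]`, where C4 bears the methylene group, a double bond to O5 and a formal negative charge, and O5 bears its hydrogen and a formal positive charge.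

The two barriers are taken from the minimum at the reactant end of the path; one level serves throughout, B3LYP-D3(BJ)/def2-SVP, for geometries and harmonic frequencies too; free energies are for an ideal gas at 1 atm, 298.15 K; in this class one molecule passes through the saddle point. Zero-point energy, thermal enthalpy and entropy all change on the way up; the first two changes, and minus the temperature times the third, make the electronic barrier a free energy of activation. For this step the calculation gives 85.7 kcal/mol in electronic energy and 79.4 kcal/mol in free energy: its correction is -6.3 kcal/mol. The entropy term alone comes to -1.6 kcal/mol: a single molecule keeps its translation and nearly all its rotation on the way to the saddle point. 199 of this class's steps give a median correction of -4.2 kcal/mol; their middle four fifths span -6.1 kcal/mol to -3.2 kcal/mol; the step told here lies under that range. With 4.2 kcal/mol taken off, the electronic barrier met the barrier in free energy within 1.9 kcal/mol in at least four of five counted steps; the same serves for a further step of the class. Here: 85.7 kcal/mol less 4.2 kcal/mol leaves 81.5 kcal/mol, against 79.4 kcal/mol computed: 2.1 kcal/mol apart, outside the margin.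

How often such an estimate holds was counted on some computed cases of the class; for further cases it may hold less often.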